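I start with the drawing, group by group: `CO[C:4]1=[CH:5][C@H:9](C)[C:8](=O)[O:6][CH2:3]1>>CO[C:4](/[CH:5]=[CH:9]\C)=[CH2:3].O=[C:8]=[O:6]`. A methoxy group sits on C4. C4 is doubly bound to C5, and C5 carries one hydrogen. Next along the ring comes C9, which bears a methyl group. C8 is the carbonyl carbon of an ester group, and its ring oxygen is O6. O6 is tied to C3, a methylene carbon, and C3 is bonded to C4, which completes the ring. I count six atoms in the ring.

The step drawn here, read from left to right, is a retro-hetero-Diels-Alder loss of carbon dioxide from a 3,6-dihydro-2-pyranone to a diene.

What must change? On the right I see two molecules. The small one is carbon dioxide, made of C8, O6 and the carbonyl oxygen. The other is the diene. Two bonds break: C9-C8 and C3-O6. No bond forms between atoms that were apart. O6-C8 rises to a double bond. C4-C3 rises to a double bond. C9-C5 rises to a double bond. C5-C4 drops to a single bond. So the methoxy group ends up on an inner carbon of the diene, the methyl group stands on the outer carbon C9, and C3 becomes the methylene end.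

Now to what a blind forecaster expected from these structures. The forecaster reasoned that a single transition state would lie on the path. It argued that breaking just one ring bond would give nothing low enough to be a minimum. The path was thus expected to run in one stage.

Which ring bond would go ahead? The forecaster thought C3-O6 the weaker and more polarizable bond. It reasoned that stretching C3-O6 would put negative charge on O6 and positive charge on C3. It mistakenly took that positive charge to spread over C4 and C5 with help from the methoxy group, though resonance in this allyl cation shares the charge between C3 and C5, not with the middle carbon C4 or its methoxy group. The forecaster wrongly reasoned that breaking C9-C8 would offer only the methyl group for support, though C9 is allylic too, so the C5-C4 double bond would also help. It expected C3-O6 to change before C9-C8.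

The forecaster judged the reaction close to thermoneutral or mildly endothermic, so the transition state should lie near the middle of the path. It reasoned that the barrier would come from two lost ring bonds set against a strong new double bond in carbon dioxide and the conjugation of the diene. It guessed a figure from that balance.

Now I go along the path. The level is B3LYP-D3(BJ)/def2-SVP in the gas phase and the energies are given in electronic energy, unless something else is named; a barrier is counted from the minimum at the reactant end of the path. I need one convention for the bonds as well: the bond orders are of Wiberg's kind, in the IAO basis.

I keep the two ring bonds that break in view. I stop on the climb. 26% into the stretch of the path in which the bonds change, the electronic energy at B3LYP-D3(BJ)/def2-SVP in the gas phase stands at 35.7 kcal/mol above the minimum at the reactant end of the path; C9-C8 is 1.58 Å long (bond order 0.87), C3-O6 is 1.93 Å long (0.65).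

Where is the top of the climb? The transition state comes at 49% of the stretch of the path in which the bonds change. The blind forecast that the transition state would be central holds: judged by how far the bond changes have come, the transition state is central.

How high is that top? The calculation arrives at a barrier in electronic energy above the minimum at the reactant end of the path at B3LYP-D3(BJ)/def2-SVP in the gas phase that comes to 44.2 kcal/mol. Beside it stands a barrier in electronic energy above the minimum at the reactant end of the path at ωB97M-V/def2-TZVP//B3LYP-D3(BJ)/def2-SVP in the gas phase that comes to 50.8 kcal/mol. About the height: the blind forecast of 40.0 kcal/mol for the barrier in electronic energy above the minimum at the reactant end of the path at B3LYP-D3(BJ)/def2-SVP in the gas phase was 4.2 kcal/mol too low.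

Do the two ring bonds move together or one after the other? C3-O6 is half changed at 39% of the stretch of the path in which the bonds change; C9-C8 is half changed at 60% of that stretch. At the saddle point itself, C3-O6 is further along than C9-C8 at the transition state. The blind forecast that C3-O6 would change before C9-C8 along the path holds: along the path C9-C8 lags behind C3-O6.

How many stages does the path run in? The forecast that the path would run in one stage holds: along the path the bonds change in one stage.

Now I look past the top, at the same two ring bonds. 73% into the stretch of the path in which the bonds change, the electronic energy at B3LYP-D3(BJ)/def2-SVP in the gas phase stands at 34.1 kcal/mol above the minimum at the reactant end of the path; C9-C8 is 2.03 Å long (bond order 0.28), C3-O6 is 2.34 Å long (0.07). At 73% of that stretch the path is not yet at its end: the energy there lies 41.7 kcal/mol above the minimum at the product end of the path. The step has a reaction energy of -7.6 kcal/mol in electronic energy between the minima at the two ends of the path at B3LYP-D3(BJ)/def2-SVP in the gas phase.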